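Look at the two molecules as they are drawn before you think about any energy. The diene is `CO/[CH:6]=[CH:4]/[CH:7]=[CH2:1]`. What sits on its reacting atoms? C6, at one end, carries a methoxy group; C1, at the other end, is a plain methylene end; C4 and C7 lie between them and bear only hydrogen. The partner is `N#C/[CH:5]=[CH:2]/C#N`, an alkene in which C5 and C2 each hold one cyano group.

Which bonds have to change? You can read that off the product, `CO[C@@H:6]1[CH:4]=[CH:7][CH2:1][C@H:5](C#N)[C@H:2]1C#N`. C1-C5 forms and C6-C2 forms, so a ring closes. C1-C7 drops to a single bond, and C4-C6 drops to a single bond as well. C7-C4 rises to a double bond. C5-C2 drops to a single bond. At the saddle point the reacting atoms form a ring of six atoms. Notice also where the groups end up: the carbon with the methoxy group, C6, is now joined to C2, one of the two carbons with a cyano group.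

Now you need an energy, and an energy always belongs to some convention. Here it is: the level is B3LYP-D3(BJ)/def2-SVP in the gas phase and the energies are given in electronic energy, unless something else is named; a barrier is counted from the separated molecules. The saddle point and the minima on both sides were optimised there, and every other level you will meet is a single point on those structures.

How high is the barrier where the geometries were found? The calculation gives a barrier in electronic energy above the separated molecules at B3LYP-D3(BJ)/def2-SVP in the gas phase that comes to 7.8 kcal/mol. And what lies on the product side? There the same calculation has a -37.5 kcal/mol reaction energy in electronic energy between the separate, relaxed molecules of the two sides at B3LYP-D3(BJ)/def2-SVP in the gas phase.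

What does the number become when you keep the structures and change the level? Take the second level with the first of its two basis sets. You get a barrier in electronic energy above the separated molecules at M06-2X/6-311+G(d,p)//B3LYP-D3(BJ)/def2-SVP in the gas phase that comes to 11.3 kcal/mol. As for the shift, set against B3LYP-D3(BJ)/def2-SVP, M06-2X/6-311+G(d,p)//B3LYP-D3(BJ)/def2-SVP raises the barrier, counted from the separated molecules, by 3.5 kcal/mol, both in electronic energy in the gas phase. For the reaction as a whole this single point yields a -41.8 kcal/mol reaction energy in electronic energy between the separate, relaxed molecules of the two sides at M06-2X/6-311+G(d,p)//B3LYP-D3(BJ)/def2-SVP in the gas phase.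

Then comes the other basis set. The result is a barrier in electronic energy above the separated molecules at M06-2X/def2-TZVP//B3LYP-D3(BJ)/def2-SVP in the gas phase that comes to 13.2 kcal/mol. The product side comes out as a -39.0 kcal/mol reaction energy in electronic energy between the separate, relaxed molecules of the two sides at M06-2X/def2-TZVP//B3LYP-D3(BJ)/def2-SVP in the gas phase. And the shift of the barrier? Set against B3LYP-D3(BJ)/def2-SVP, M06-2X/def2-TZVP//B3LYP-D3(BJ)/def2-SVP raises the barrier, counted from the separated molecules, by 5.4 kcal/mol, both in electronic energy in the gas phase.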